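Look first at what sits around the reacting atoms in `CCOC(=O)[CH2:9]/[CH:6]=[CH:7]\[CH:1]=[CH2:2]`. C9 is a saturated carbon that carries H9 and has the ester group as its direct neighbour. On its other side stands C6, joined by a double bond to C7; C7 is joined to C1, and C1 carries the terminal methylene C2. Which bonds have to change to reach `CCOC(=O)/[CH:9]=[CH:6]\[CH:7]=[CH:1]/[CH3:2]`? H9-C9 breaks and H9-C2 forms. C9-C6 rises to a double bond, and C7-C1 rises to a double bond. C6-C7 drops to a single bond, and C1-C2 drops to a single bond. In the transition state the ester carbonyl group is s-cis to the forming C9-C6 double bond.

What would you expect with no computer at hand? The forecaster reasoned that a carbon-hydrogen bond would have to be largely given up while the chain is locked into a cyclic arrangement, so that the climb should be costly. It thought that the ester group next to C9 should help somewhat by taking up negative charge as H9 leaves, so that the barrier would come below that of a diene lacking such a group. For the reaction energy, the forecaster argued that the product should profit from a conjugated chain running on into the carbonyl group. It also expected the new methyl end to leave a more substituted alkene, so that the step should release energy.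

Now you need an energy, and with it a convention: what follows is electronic energy at ωB97M-V/def2-TZVP on geometries from B3LYP-D3(BJ)/def2-SVP in the gas phase wherever nothing else is named, with each barrier counted from the reactant at its lowest located minimum. For this hydrogen shift the calculation finds a barrier of 37.0 kcal/mol in electronic energy above the reactant at its lowest located minimum at ωB97M-V/def2-TZVP//B3LYP-D3(BJ)/def2-SVP in the gas phase. On the height of the climb, the blind forecast of 34.0 kcal/mol for the barrier in electronic energy above the reactant at its lowest located minimum at ωB97M-V/def2-TZVP//B3LYP-D3(BJ)/def2-SVP in the gas phase came out 3.0 kcal/mol too low. The blind forecast of -7.0 kcal/mol for the reaction energy in electronic energy between the separate, relaxed molecules of the two sides at ωB97M-V/def2-TZVP//B3LYP-D3(BJ)/def2-SVP in the gas phase came out 4.2 kcal/mol too low.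

Is that the only number this saddle point can carry? Change the kind of energy and see. With zero-point energy you get a barrier of 34.1 kcal/mol in electronic energy with zero-point energy above the reactant at its lowest located minimum at ωB97M-V/def2-TZVP//B3LYP-D3(BJ)/def2-SVP in the gas phase. The next kind is enthalpy, and going from electronic energy to enthalpy at B3LYP-D3(BJ)/def2-SVP in the gas phase lowers the barrier, counted from the reactant at its lowest located minimum, by 3.7 kcal/mol. The free energy of activation is the difference in free energy between the saddle point and the starting minimum, thermal and entropic terms included. In its harmonic form the same saddle point has a barrier of 35.7 kcal/mol in free energy (harmonic, 1 atm) above the reactant at its lowest located minimum at ωB97M-V/def2-TZVP//B3LYP-D3(BJ)/def2-SVP in the gas phase. Treating the low modes after Grimme yields a barrier of 35.1 kcal/mol in free energy (low modes after Grimme, 1 atm) above the reactant at its lowest located minimum at ωB97M-V/def2-TZVP//B3LYP-D3(BJ)/def2-SVP in the gas phase. And the standard state? At the other one you read a barrier of 35.1 kcal/mol in free energy (low modes after Grimme, 1 M) above the reactant at its lowest located minimum at ωB97M-V/def2-TZVP//B3LYP-D3(BJ)/def2-SVP in the gas phase.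

From where do you count? There is a second starting point, the end of the path itself, and from it the computed value is a barrier of 35.4 kcal/mol in electronic energy above the minimum at the reactant end of the path at ωB97M-V/def2-TZVP//B3LYP-D3(BJ)/def2-SVP in the gas phase.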